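What could the forecaster see, and what not? It had the two drawn structures, the four bonds that change, the level and the medium. It had none of the calculated values.

What do the structures show? The reactant `C[C@@H]1[O:3][C@@H:8]1[CH2:2][O:6]C` holds a three-membered ring made of O3, C8 and a carbon that bears a methyl group. C8 carries the methylene carbon C2, and C2 is bonded to the methoxy oxygen O6. In the product `C[C@@H]1[O:3][CH2:2][C@@H:8]1[O:6]C` the ring has four members, with C2 between O3 and C8, and O6 is bonded to C8. Between these two pictures O6-C2 breaks and C8-O3 breaks, while C2-O3 forms and O6-C8 forms. The reacting atoms O3, C8, O6 and C2 make up a ring of four atoms at the transition state.

How did the forecaster arrive at a barrier? The forecaster reasoned that two saturated carbons would each be attacked by an ether oxygen while their own oxygen departs. It reasoned that no charge would activate either carbon, and that the departing oxygens would have nothing to stabilise their developing negative character. The forecaster thought that the substituents on the two carbons would offer no help to a developing positive centre. The forecaster pictured each carbon as partly bonded to two oxygens at once in a four-membered array, where overlap should be poor. The barrier was therefore expected to be very high.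

Where did it place the transition state? The forecaster reasoned that one ether carbon-oxygen bond would be traded for another and that the two rings should differ little in energy. The forecaster concluded that a nearly thermoneutral and symmetric exchange should give a central transition state. It expected C8-O3 and O6-C8 to be stretched to nearly equal lengths there, and it expected C8-O3 to be somewhat the shorter of the two.

What geometry does the calculation give? In the reactant it finds C8-O3 measuring 1.44 Å in the reactant as the data set optimised it and O6-C2 measuring 1.42 Å. At the saddle point it gives O6-C2 at 1.96 Å and C8-O3 at 1.98 Å and C2-O3 at 2.27 Å and O6-C8 at 1.75 Å at the transition state, with a single imaginary frequency of 604i cm-1. The two new bonds appear in the product as C2-O3 measuring 1.45 Å in the product as the data set optimised it and O6-C8 measuring 1.41 Å.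

How far has each bond changed at the saddle point? A word on the quantities used: bond orders are Wiberg bond orders in the IAO basis and charges are IAO charges, at B3LYP-D3(BJ)/def2-SVP on the data set's geometries. On the two breaking bonds: C8-O3 stands at 74% of its change in bond order at the transition state, and O6-C2 stands at 58% of its change in bond order. On the two forming bonds: O6-C8 stands at 54% of its change in bond order, and C2-O3 stands at 31% of its change in bond order. On the ring oxygen and its two carbons: at the transition state, C8-O3 is further along than C2-O3. Over the whole set, on average the four forming and breaking bonds stand at 54% of their change in bond order at the transition state.

Where does the charge sit? For the ring oxygen the calculation gives -0.41 e on O3 in the reactant as the data set optimised it and then -0.57 e on O3 at the transition state.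

How high is the barrier? On the energies: what follows is electronic energy at B97-D3/def2-mSVP in the gas phase wherever nothing else is named, with each barrier counted from the reactant as the data set optimised it. The energies at B97-D3/def2-mSVP are those of the data set of Grambow, Pattanaik and Green; the set checked that the motion of the imaginary mode fits the bonds that change and reports no path followed down from the saddle point; bond orders, charges and any energy named at B3LYP-D3(BJ)/def2-SVP are ours, on the data set's geometries. The data set lists this step in the opposite direction: the side told here as the reactant is the one that it lists as the product, and the barrier told here is counted from the data set's own energies of the saddle point and of that side. The calculation gives a 64.1 kcal/mol barrier in electronic energy at B97-D3/def2-mSVP in the gas phase (above the reactant as the data set optimised it). Between the two sides it gives a reaction energy of -3.2 kcal/mol in electronic energy at B97-D3/def2-mSVP in the gas phase (between the two sides as the data set optimised them). For the way back it gives a reverse barrier of 67.2 kcal/mol in electronic energy at B97-D3/def2-mSVP in the gas phase (above the product as the data set optimised it).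

What became of each item? On the barrier: the blind forecast of 58.0 kcal/mol for the barrier in electronic energy at B97-D3/def2-mSVP in the gas phase (above the reactant as the data set optimised it) came out 6.1 kcal/mol too low. On the position of the transition state: the blind forecast that the transition state would be central holds: this is a central transition state. On the breaking ring bond: the blind forecast of 1.95 Å for C8-O3 at the transition state came out 0.03 Å too short, which counts as a hit. On the new bond to the methoxy oxygen: the forecast of 2.05 Å for O6-C8 came out 0.30 Å too long.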